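`C[C:5](C)(C)[C:9](N)(N)[NH:4][CH3:8]`

As drawn, the carbon C9 carries four groups: two amino groups, the amine nitrogen N4, and the quaternary carbon C5, which in turn bears three methyl groups. N4 holds one hydrogen besides its bonds to C9 and to the methyl carbon C8, and H8 is one of the three hydrogens on C8. The step is written `C[C:5](C)(C)[C:9](N)(N)[NH:4][CH3:8]>>N[C-:9](N)[NH+:4]=[CH2:8].C[CH:5](C)C`. A class means here the same pattern of bonds that form, break or change their order, between the same elements; its members are steps of two public data sets, computed anew.

The reactant `[CH3:8][NH:4][C:9](N)(N)[C:5](C)(C)C` is a single neutral molecule, open-chain and drawn with single bonds alone. C9 is bonded to three nitrogens and one carbon. Along the chain C5, C9, N4, C8, the two end carbons are three bonds apart. One molecule gives two in this step. Two bonds break and one forms. C9-C5 breaks, which parts the tert-butyl group from the carbon bearing the nitrogens. C8-H8 breaks, which takes H8 off the methyl carbon. C5-H8 forms, and H8 passes between the two end carbons of that chain.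

One product is the hydrocarbon `C[CH:5](C)C`, in which C5 bears the former H8 where it bore C9, alongside its three methyl groups. The other is `[CH2:8]=[NH+:4][C-:9](N)N`, a neutral molecule with two formal charges on bonded atoms. Its new double bond joins N4 to C8, now a methylene end. N4 bears the formal positive charge and keeps its hydrogen. C9 bears the formal negative charge and holds its two amino groups and N4.

Barriers from the minimum at the reactant end of the path, in electronic energy, in the gas phase, on geometries optimised at B3LYP-D3(BJ)/def2-SVP. From B3LYP/def2-SVP to B3LYP-D3(BJ)/def2-SVP this step's barrier goes from 64.6 kcal/mol to 65.8 kcal/mol: by +1.2 kcal/mol. The class's own record, 79 steps computed alike: a median move of -0.2 kcal/mol, eight of ten from -0.6 kcal/mol to +0.7 kcal/mol: this step lies over the upper end of that span. The class's median move, -0.2 kcal/mol, is small: what counts on a next step of this class computed alike is the allowance: the barrier at B3LYP/def2-SVP with the median added came within 0.9 kcal/mol of the barrier at B3LYP-D3(BJ)/def2-SVP in eight of ten or more of these steps. This step's own sum, 64.4 kcal/mol, misses its barrier at B3LYP-D3(BJ)/def2-SVP by 1.4 kcal/mol: more than the allowance; taken as it is, the barrier at B3LYP/def2-SVP misses that at B3LYP-D3(BJ)/def2-SVP by 1.2 kcal/mol; this step is itself among the 79 steps counted. On the same geometries the more reliable ωB97M-V/def2-TZVP gives this step a barrier of 77.3 kcal/mol.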